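`CC[C@H:9]([C:7]#[C:8]C)[O:4][S:2]C`

A: C9 carries an ethyl group and a hydrogen, and it is bonded to O4 and to the alkyne carbon C7. O4 is bonded to S2, which bears a methyl group. The other alkyne carbon, C8, carries a methyl group too.

B: Write out the step.

A: Here it is: `CC[C@H:9]([C:7]#[C:8]C)[O:4][S:2]C>>CC[CH:9]=[C:7]=[C:8](C)[S@@:2](C)=[O:4]`.

B: What class is that?

A: As drawn, from left to right, this step is a [2,3]-sigmatropic rearrangement of a propargylic sulfenate to an allenyl sulfoxide.

B: Which bonds change?

A: C8-S2 forms and C9-O4 breaks. C7-C9 rises to a double bond, O4-S2 rises to a double bond, and C8-C7 drops to a double bond. At the transition state O4, S2, C8, C7 and C9 form a ring of five atoms.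

B: What would one expect from the structures?

A: The forecaster reasoned that everything would happen in one cyclic motion with no charged intermediate. It reasoned that the ethyl group would leave C9-O4 somewhat loosened. The main cost should lie in stretching that bond and bending the alkyne toward the allene.

B: And the energy of the step?

A: The forecaster argued that the strong sulfinyl bond and the new carbon-sulfur bond should outweigh the weak sulfenate, and that the allene should cost only slightly. It expected a clearly downhill step.

B: How high is the barrier?

A: What follows is electronic energy at ωB97M-V/def2-TZVP on geometries from B3LYP-D3(BJ)/def2-SVP in the gas phase, with each barrier counted from the reactant at its lowest located minimum, wherever nothing else is named. In the calculation the climb comes out as a 23.0 kcal/mol barrier at ωB97M-V/def2-TZVP//B3LYP-D3(BJ)/def2-SVP in the gas phase, in electronic energy, above the reactant at its lowest located minimum. The blind forecast of 15.0 kcal/mol for the barrier in electronic energy above the reactant at its lowest located minimum at ωB97M-V/def2-TZVP//B3LYP-D3(BJ)/def2-SVP in the gas phase came out 8.0 kcal/mol too low.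

B: Go through the other kinds of energy.

A: With the zero-point term comes a 21.7 kcal/mol barrier at ωB97M-V/def2-TZVP//B3LYP-D3(BJ)/def2-SVP in the gas phase, in electronic energy with zero-point energy, above the reactant at its lowest located minimum. The enthalpy of activation is the heat content of the saddle point minus that of the reactant, with vibrational and thermal terms included. Here that is a 21.2 kcal/mol barrier at ωB97M-V/def2-TZVP//B3LYP-D3(BJ)/def2-SVP in the gas phase, in enthalpy, above the reactant at its lowest located minimum. The harmonic treatment brings a 23.7 kcal/mol barrier at ωB97M-V/def2-TZVP//B3LYP-D3(BJ)/def2-SVP in the gas phase, in free energy (harmonic, 1 atm), above the reactant at its lowest located minimum. Treating the low modes apart yields a 22.6 kcal/mol barrier at ωB97M-V/def2-TZVP//B3LYP-D3(BJ)/def2-SVP in the gas phase, in free energy (low modes after Grimme, 1 atm), above the reactant at its lowest located minimum. A change of standard state gives a 22.6 kcal/mol barrier at ωB97M-V/def2-TZVP//B3LYP-D3(BJ)/def2-SVP in the gas phase, in free energy (low modes after Grimme, 1 M), above the reactant at its lowest located minimum.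

B: From where else can it be counted?

A: The path has its own start, with a 21.0 kcal/mol barrier at ωB97M-V/def2-TZVP//B3LYP-D3(BJ)/def2-SVP in the gas phase, in electronic energy, above the minimum at the reactant end of the path.

B: Where does the step lead?

A: The step has a -1.9 kcal/mol reaction energy at ωB97M-V/def2-TZVP//B3LYP-D3(BJ)/def2-SVP in the gas phase, in electronic energy, between the minima at the two ends of the path. A second value is a 6.1 kcal/mol reaction energy at B3LYP-D3(BJ)/def2-SVP in the gas phase, in electronic energy, between the minima at the two ends of the path. Next stands a 0.1 kcal/mol reaction energy at ωB97M-V/def2-TZVP//B3LYP-D3(BJ)/def2-SVP in the gas phase, in electronic energy, between the reactant and the product, each at its lowest located minimum. Concerning the energy of the step, the blind forecast of -22.0 kcal/mol for the reaction energy in electronic energy between the reactant and the product, each at its lowest located minimum at ωB97M-V/def2-TZVP//B3LYP-D3(BJ)/def2-SVP in the gas phase came out 22.1 kcal/mol too low.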